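`O=C[C:1]1=[CH:8][CH:7]=[CH:4][CH2:3][S:6]1`

Of the bonds S6-C3, S6-C1, C3-C4, C4-C7, C7-C8 and C8-C1, which have to be made and which broken in `O=C[C:1]1=[CH:8][CH:7]=[CH:4][CH2:3][S:6]1>>O=C[C:1](/[CH:8]=[CH:7]\[CH:4]=[CH2:3])=[S:6]`?

As drawn, from left to right, this step is a six-electron ring opening of a 2H-thiopyran, in which the bond from sulfur to the saturated ring carbon breaks, to an open-chain thiocarbonyl compound with a cis middle double bond.

What does the reactant hold? Its six-membered ring runs through S6, C3, C4, C7, C8 and C1, with double bonds at C8-C1 and C4-C7. C3 is the methylene carbon. C1 carries the formyl group.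

What has to break? S6-C3 breaks, and no bond forms.

What is new in the product? S6-C1 rises to a double bond, so C1 bears the thiocarbonyl sulfur beside its formyl group. C3-C4 rises to a double bond, which leaves C3 a methylene end. C7-C8 rises to a double bond. C4-C7 drops to a single bond, and C8-C1 drops to a single bond.

On geometries from B3LYP-D3(BJ)/def2-SVP throughout: electronic energies in the gas phase, with barriers from the reactant at its lowest located minimum.

+1.0 kcal/mol: by so much this step's barrier moves from M06-2X/def2-TZVP, 32.3 kcal/mol, to ωB97M-V/def2-TZVP, 33.3 kcal/mol.

That move has a median of +1.2 kcal/mol in its class (290 steps computed alike) and runs from +0.8 kcal/mol to +1.4 kcal/mol in eight of ten: this step lies inside that span.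

What carries over to a next step computed alike is the barrier at M06-2X/def2-TZVP plus the class's median, with an allowance of 0.4 kcal/mol, as an estimate of the barrier at ωB97M-V/def2-TZVP: in the class itself that held for eight of ten or more of the steps.

This step's own two misses: 1.0 kcal/mol with nothing added, 0.2 kcal/mol with the median added (33.5 kcal/mol against 33.3 kcal/mol); the second is within the allowance.

This step is one of the 290 steps counted.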